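`O[CH:2]=[O:4].N/[CH:7]=[CH:9]\N`

Student: If I swap the methyl group on C7 of the enamine for an amino group, what does that do to the barrier for closing the oxetane with formic acid?

Tutor: Start from the drawings. The amino member is `O[CH:2]=[O:4].N/[CH:7]=[CH:9]\N>>N[C@H:7]1[C@@H:2](O)[O:4][C@H:9]1N` and the methyl member is `O[CH:2]=[O:4].C/[CH:7]=[CH:9]\N>>C[C@H:7]1[C@@H:2](O)[O:4][C@H:9]1N`. In both, C7-C2 forms and C9-O4 forms, and the product holds a ring of four atoms. C9 bears an amino group in both members. The carbonyl carbon C2 bears a hydroxyl group. The group that changes stands on C7 itself, an atom that gains a bond.

From the structures alone, the forecaster pictured the nitrogen on C9 pushing electron density toward C7. The forecaster reasoned that C7 would then attack C2 as the nucleophilic carbon. A second amino group on C7 was expected to make the alkene a much better nucleophile, while the methyl group was expected to offer little help. The forecaster therefore expected the amino member to have the lower barrier.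

A word on conventions: unless something else is named, an energy here is an electronic energy at ωB97M-V/def2-TZVP on geometries from B3LYP-D3(BJ)/def2-SVP in the gas phase, and a barrier is counted from the complex of the two partners. On the ranking of the two members, the blind forecast that the amino member would have the lower barrier does not hold: the barrier in electronic energy above the complex of the two partners at ωB97M-V/def2-TZVP//B3LYP-D3(BJ)/def2-SVP in the gas phase for the amino member, 45.9 kcal/mol, is higher than that for the methyl member, 39.7 kcal/mol. The blind forecast of 5.0 kcal/mol for the gap by which the amino member would lie below the other, both barriers taken in electronic energy above the complex of the two partners at ωB97M-V/def2-TZVP//B3LYP-D3(BJ)/def2-SVP in the gas phase, came out 11.2 kcal/mol too large. From one member to the other, the barrier in electronic energy above the complex of the two partners at ωB97M-V/def2-TZVP//B3LYP-D3(BJ)/def2-SVP in the gas phase of the amino member lies 6.2 kcal/mol above that of the methyl member.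

Now the two transition states, bond by bond; bond orders are Wiberg bond orders in the IAO basis, at B3LYP-D3(BJ)/def2-SVP. The changed group stands on C7. The bond to ask about at once is C7-C2, and here the two members are about the same in the C7-C2 distance and the share of its change in bond order that C7-C2 has made, all at the transition state. In the optimised structure, at the transition state of the amino member, C7-C2 is further along than C9-O4, and likewise at the transition state of the methyl member, C7-C2 is further along than C9-O4. Then the other new bond, at the far end of the alkene: the share of its change in bond order that C9-O4 has made at the transition state of the amino member, 14%, is smaller than that at the transition state of the methyl member, 21%. The saddle point has C9-O4 measuring 2.30 Å at the transition state of the amino member, and its counterpart has C9-O4 measuring 2.27 Å at the transition state of the methyl member. As for the place along the path, the transition state is central in both members. What remains is where the step ends: the reaction energy in electronic energy between the minima at the two ends of the path at ωB97M-V/def2-TZVP//B3LYP-D3(BJ)/def2-SVP in the gas phase for the amino member, 13.7 kcal/mol, is higher than that for the methyl member, 5.7 kcal/mol.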